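Which groups sit on the atoms that react in `C[C@@H]1[C@@H](Br)[C@H:8]2[CH:9]=[CH:6][C@@H:5]1[C:2](=O)[O:3]2>>O=[C:2]=[O:3].C[C@@H]1[C@@H](Br)[CH:8]=[CH:9][CH:6]=[CH:5]1`? The step drawn here, read from left to right, is a retro-Diels-Alder loss of carbon dioxide from the bicyclic adduct of a 2-pyrone and an alkene.

In `C[C@@H]1[C@@H](Br)[C@H:8]2[CH:9]=[CH:6][C@@H:5]1[C:2](=O)[O:3]2`, C5 and C8 are the two bridgeheads, and each carries one hydrogen. C5 bears the carbonyl carbon C2, C8 bears the ring oxygen O3, and C2 and O3 are joined to each other in the ester bridge. On the saturated bridge, the carbon next to C5 carries the methyl group and the carbon next to C8 carries the bromine. The third bridge is the double bond C6-C9, with C6 on C5 and C9 on C8.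

Which bonds break? Two do: C5-C2 and C8-O3. The ester bridge leaves as carbon dioxide, `O=[C:2]=[O:3]`, and O3-C2 rises to a double bond.

What becomes of the ring left behind? C5-C6 rises to a double bond, C9-C8 rises to a double bond, and C6-C9 drops to a single bond. The product `C[C@H]1C=CC=C[C@@H]1Br` is a cyclohexadiene, and its two saturated ring carbons, adjacent to each other, bear the methyl group and the bromine.

Each barrier stands above the reactant at its lowest located minimum; every barrier here is an electronic energy at B3LYP-D3(BJ)/def2-SVP; a solvent model enters by single points alone, on the geometries optimised in the gas phase. For this step a barrier of 28.2 kcal/mol in a conductor-like polarizable continuum model of acetonitrile stands beside one of 28.5 kcal/mol in the SMD (solvation model based on density) continuum model of acetonitrile: a change of +0.3 kcal/mol. Among the steps counted for the class, 400 in all, eight of ten shifts lie from +0.1 kcal/mol to +0.4 kcal/mol, around a median of +0.3 kcal/mol; this step belongs to those counted and lies within that span. When a further step of the class is taken up, the barrier in the conductor-like model of acetonitrile plus 0.3 kcal/mol serves as the estimate of the one in the SMD model of acetonitrile; that estimate has a margin of 0.2 kcal/mol, the span's greatest distance from the median; what the margin covers is the shift's spread among the counted steps, not a model's error; the margin of this class is larger than half of its median shift (0.2 kcal/mol against 0.3 kcal/mol): in eight of ten counted steps the barrier shifts the same way, by +0.1 kcal/mol at one end and +0.4 kcal/mol at the other. For the step at hand, 28.2 kcal/mol plus 0.3 kcal/mol gives 28.5 kcal/mol, the very value computed in the SMD model of acetonitrile, to the tenth; without the 0.3 kcal/mol of the rule the gap is 0.3 kcal/mol. On the same geometries the more reliable ωB97M-V/def2-TZVP puts this step's gas-phase barrier 7.7 kcal/mol higher than B3LYP-D3(BJ)/def2-SVP does.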